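The bonds to be made and broken in this step lie between the labelled carbon atoms of the reaction `COC(=O)[C:3](=[CH2:6])/[CH:7]=[CH:8]/COC/[CH:4]=[CH:9]/C>>COC(=O)[C:3]1=[CH:7][C@@H:8]2COC[C@H:4]2[C@H:9](C)[CH2:6]1`. The step drawn here, read from left to right, is an intramolecular Diels-Alder reaction. Two new carbon-carbon single bonds are needed. C6-C9 forms between the methylene end of the diene and the alkene carbon that bears the methyl group, and C8-C4 forms between the other end of the diene and the other alkene carbon. No bond is cut outright in this step. The three carbon-carbon double bonds of the reactant are reorganised: C6-C3 drops to a single bond, C7-C8 drops to a single bond, C9-C4 drops to a single bond, and C3-C7 rises to a double bond.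

The reactant `[CH2:6]=[C:3](/[CH:7]=[CH:8]/COC/[CH:4]=[CH:9]/C)C(=O)OC` carries both reacting units in one molecule. Its diene runs through C6, C3, C7 and C8. C6 is an unsubstituted methylene end, and C3, an inner carbon of the diene, bears the methyl ester group. C7, the other inner carbon, bears one hydrogen. C8 bears one hydrogen and the linking chain, which runs from C8 through a methylene group, an ether oxygen and a second methylene group to C4. C4 bears one hydrogen, and its alkene partner C9 bears one hydrogen and the methyl group. The double bonds C7-C8 and C9-C4 are both drawn trans.

The product `COC(=O)[C:3]1=[CH:7][C@@H:8]2COC[C@H:4]2[C@H:9](C)[CH2:6]1` is bicyclic. Its six-membered carbocycle consists of C3, C7, C8, C4, C9 and C6. A five-membered ring, made up of C8, C4, the two methylene groups and the ether oxygen, shares the new C8-C4 bond with that carbocycle. The ester group remains on C3, which is now joined by its double bond to C7. The methyl group remains on C9, next to the ring methylene C6. C8, C4 and C9 are drawn as stereocentres in the product.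

Energies are electronic, at B3LYP-D3(BJ)/def2-SVP in the gas phase, counted from the minimum at the reactant end of the path; how far a bond has come means the share made of its change in Wiberg bond order between the path's two ends. The step has a barrier of 17.7 kcal/mol and a reaction energy of -38.1 kcal/mol. At the saddle point C6-C9 measures 2.31 Å (bond order 0.33) and C8-C4 measures 2.24 Å (bond order 0.30). The 166 steps of its class, computed alike, have a median of 35% for how far the two forming bonds have come at the saddle point, and eight of ten lie between 33% and 38%; here it is 32% on the mean: this step lies at the lower edge of that span, within a point of its end. Halved at the median of their reaction energies, -36.3 kcal/mol, these steps show a median of 34% at the saddle points of the more downhill half and of 37% in the other half: in this class the bonds have come less far at the saddle points of the more downhill steps; this step is of the more downhill half. Three classes computed alike, in the order of their median reaction energies, each with that median and with the median of how far the bonds have come at its saddle points: this step's class, 166 steps: -36.3 kcal/mol, 35%; a 4 pi electrocyclic ring closure of a pentadienyl cation, 43 steps: -19.5 kcal/mol, 29%; a Diels-Alder reaction of an azine with an alkene, 210 steps: -7.0 kcal/mol, 42%. A next step of this step's class has 3 points to allow for around the class's median: eight of ten or more of its steps keep within that; less far the more downhill that next step is. At the more reliable ωB97M-V/def2-TZVP the median reaction energy for the Diels-Alder reaction of an azine with an alkene would be about -13 kcal/mol in place of -7.0 kcal/mol.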